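Student: How does this sulfenic acid add to the alkyne, and where on the path does the barrier lie?

Tutor: Let us go slowly and begin with the drawing, `CC(C)(c1ncco1)[C:3]#[CH:6].C[S:1][OH:2]>>CC(C)(c1ncco1)/[CH:3]=[CH:6]/[S@@:1](C)=[O:2]`. C3 is the inner alkyne carbon: it carries a quaternary carbon, and that carbon bears two methyl groups and an oxazole ring. C6 is the outer alkyne carbon, and its one substituent is a hydrogen. In the sulfenic acid, S1 carries a methyl group and O2, and O2 carries H2.

Now compare the two sides of the arrow. On the right, the former H2 is bonded to C3, S1 is bonded to C6, and O2 is bonded to S1 alone. So two bonds form, C3-H2 and C6-S1, and one breaks, O2-H2. S1-O2 is drawn single on the left and double on the right, and C3-C6 is drawn triple on the left and double on the right. Each alkyne carbon thus takes one new partner: C3 takes H2, and C6 takes S1. As drawn, from left to right, this step is a syn addition of a sulfenic acid to an alkyne over five centres, giving the vinyl sulfoxide.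

Before any numbers, two conventions. Read every energy as electronic energy at B3LYP-D3(BJ)/def2-SVP in the gas phase unless the sentence names something else, and every barrier as measured from the complex of the two partners. Also, by bond order is meant the Wiberg bond order in the IAO basis, by charge the IAO charge.

Now take the three bonds by their labels, C3-H2, C6-S1 and O2-H2, and follow them along the calculated path. In the calculation, 26% into the stretch of the path in which the bonds change, the electronic energy at B3LYP-D3(BJ)/def2-SVP in the gas phase stands at 13.9 kcal/mol above the complex of the two partners; C3-H2 is 1.79 Å long (bond order 0.11), C6-S1 is 2.60 Å long (0.17), O2-H2 is 1.01 Å long (0.75).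

Where does the transition state lie? The transition state is reached at 48% of the stretch of the path in which the bonds change. The climb to the transition state comes out as a 17.7 kcal/mol barrier at B3LYP-D3(BJ)/def2-SVP in the gas phase, in electronic energy, above the complex of the two partners. Beside it stands a 20.2 kcal/mol barrier at ωB97M-V/def2-TZVP//B3LYP-D3(BJ)/def2-SVP in the gas phase, in electronic energy, above the complex of the two partners.

How far have the three bonds come at the transition state? The three forming and breaking bonds have made 39% of their change in bond order at the transition state, on average: by that measure (under 40% early, over 60% late) it is early; where it lies on the way, in per cent of the stretch, is another measure. Along the path the bonds change in one stage.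

H2 is the atom that leaves O2 and arrives at C3, so its two bonds deserve a question of their own. Do O2-H2 and C3-H2 change together or one after the other? Along the path O2-H2 and C3-H2 change together. At the transition state, O2-H2 and C3-H2 are about equally far along.

And where does each of the three bonds reach the middle of its change? C3-H2 reaches half of its change at 51% of the stretch of the path in which the bonds change; C6-S1 reaches half of its change at 49% of that stretch; O2-H2 reaches half of its change at 51% of that stretch.

Go back now to H2 and S1 once more. Along the computed path, 49% into the stretch of the path in which the bonds change, the electronic energy at B3LYP-D3(BJ)/def2-SVP in the gas phase stands at 17.6 kcal/mol above the complex of the two partners; C3-H2 is 1.44 Å long (bond order 0.37), C6-S1 is 2.33 Å long (0.44), O2-H2 is 1.17 Å long (0.50). The path goes on beyond the point at 49% of that stretch: the energy there is still 35.4 kcal/mol above the minimum at the product end of the path. The step as a whole comes out with a -17.8 kcal/mol reaction energy at B3LYP-D3(BJ)/def2-SVP in the gas phase, in electronic energy, between the minima at the two ends of the path. A basis as small as def2-SVP describes oxidised sulfur poorly. On the same geometries the more reliable ωB97M-V/def2-TZVP gives this step a reaction energy of -26.1 kcal/mol.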